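`C1COC(/[CH:3]=[CH:6]\[CH2:2][O:5][C:9]#[N:8])O1>>C1COC([C@@H:3]([N:8]=[C:9]=[O:5])[CH:6]=[CH2:2])O1`

`CC(C)O/[CH:3]=[CH:6]\[CH2:2][O:5][C:9]#[N:8]>>CC(C)O[C@@H:3]([CH:6]=[CH2:2])[N:8]=[C:9]=[O:5]`

Read from left to right, both reactions drawn here are of one class: each is a [3,3]-sigmatropic rearrangement of an allylic cyanate or thiocyanate to an isocyanate or isothiocyanate.

Same in both reactions: a chain of three carbons, C3, C6 and C2, with the double bond between C3 and C6. C2 is a methylene end carrying O5, and O5 carries the cyano group, C9 triple-bonded to N8. Note to self, the bond changes are shared as well. N8-C3 forms and O5-C2 breaks. C6-C3 drops to a single bond and C2-C6 rises to a double bond. C9-O5 rises to a double bond, while N8-C9 goes from triple to double. In each transition state the reacting atoms C3, C6, C2, O5, C9 and N8 form a ring of six atoms.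

The one group that changes sits directly on C3, an atom that gains a bond. The 1,3-dioxolan-2-yl member has a saturated ring there, five atoms, two of them oxygen, joined to C3 through the carbon between those oxygens. The isopropoxy member has the isopropoxy group there, joined to C3 through its oxygen. Each product is an isocyanate, with N8, C9 and O5 in a line of cumulated double bonds. Its C3 carries N8, a hydrogen, the group it started with and a vinyl group built from C6 and C2.

For either member a barrier is the height above the reactant at its lowest located minimum; every barrier below is computed at B3LYP-D3(BJ)/def2-SVP in the gas phase; which barrier is the lower is said only for gaps over 1.0 kcal/mol; the geometries come from B3LYP-D3(BJ)/def2-SVP for both kinds of energy, the harmonic frequencies from the same level; zero-point-corrected means that the zero-point energy of the harmonic vibrations is added to the electronic energy.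

The barriers in electronic energy are 16.8 kcal/mol for the 1,3-dioxolan-2-yl member and 9.3 kcal/mol for the isopropoxy member, a gap of 7.5 kcal/mol with the isopropoxy member as the lower.

In the zero-point-corrected energy one finds a barrier of 15.1 kcal/mol for the 1,3-dioxolan-2-yl member and of 8.1 kcal/mol for the isopropoxy member; the gap is 7.0 kcal/mol, and the lower barrier is the isopropoxy member's.

The barriers move by -1.7 kcal/mol for the 1,3-dioxolan-2-yl member and by -1.2 kcal/mol for the isopropoxy member between electronic energy and the zero-point-corrected energy; the gap, the isopropoxy member's barrier less the 1,3-dioxolan-2-yl member's, goes from -7.5 kcal/mol to -7.0 kcal/mol: a move of 0.5 kcal/mol.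

With 209 pairs of 152 reactions of this class counted, 1.0 kcal/mol is the median size of a barrier's move and 0.2 kcal/mol that of a gap's; eight of ten gaps move by 0.3 kcal/mol or less; among the 143 pairs with a called gap in electronic energy the order is the same in the zero-point-corrected energy for 140, the other way round for none and too close to call for 3; the count takes in this pair too.

With a further pair of the class in view, the estimate of the gap in the zero-point-corrected energy is the gap in electronic energy, to within 0.3 kcal/mol in eight cases of ten; the barriers themselves move at least twice as far: 1.0 kcal/mol in the median against 0.2 kcal/mol; what is counted is what the change of the kind of energy does to a pair's gap, not the error of the harmonic treatment.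

With 0.5 kcal/mol, the move of this pair's gap lies beyond the allowance of 0.3 kcal/mol; and the order stands: the lower barrier is the isopropoxy member's in electronic energy and in the zero-point-corrected energy.

How often such an estimate holds was counted on some computed cases of the class; for further cases it may hold less often.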